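Look at what the forecaster had in front of it: the two structures, the bonds that change, the level, the medium and the question asked. It saw no number of the calculation. You get the same view, so read the drawing with me: `Fc1cccc(/[CH:1]=[CH:4]/[CH2:2][B:7]2OCCO2)c1>>Fc1cccc([C@H:1]([CH:4]=[CH2:2])[B:7]2OCCO2)c1`. The step drawn here, read from left to right, is a 1,3-borotropic shift of an allylboron compound.

What can you read off? On the left, B7 stands in a five-membered ring with two oxygen atoms and is bonded to the methylene end C2. C1 carries the fluorinated aryl ring. Reading across, B7-C2 breaks and B7-C1 forms. C2-C4 rises to a double bond and C4-C1 drops to a single bond.

What would someone make of this from the structures alone? The forecaster reasoned that the two ring oxygens would donate into the empty orbital on boron and weaken it as a Lewis acid. It expected the bridging contact between boron and the allyl unit to be weak for that reason. The barrier should then stand above that of a boron bearing plain alkyl groups. And the shape of the transition state? The forecaster judged the reactant to be the more stable end because its aryl ring was conjugated with the alkene. It reasoned that this should push the transition state toward the product side. It also thought that the fluorinated ring would help carry negative charge gathering at C1 and that this would keep the geometry from being strongly late. The forecaster concluded that boron would bridge nearly symmetrically in a central transition state, with the forming B7-C1 slightly the longer of the two partial bonds.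

Now to the calculation. Before any energy, one convention: barriers are counted from the minimum at the reactant end of the path; unless something else is named they are given in electronic energy with zero-point energy, in the gas phase, at ωB97M-V/def2-TZVP//B3LYP-D3(BJ)/def2-SVP. For this step the calculation gives a 39.3 kcal/mol barrier in electronic energy with zero-point energy above the minimum at the reactant end of the path at ωB97M-V/def2-TZVP//B3LYP-D3(BJ)/def2-SVP in the gas phase. The blind forecast of 38.0 kcal/mol for the barrier in electronic energy with zero-point energy above the minimum at the reactant end of the path at ωB97M-V/def2-TZVP//B3LYP-D3(BJ)/def2-SVP in the gas phase came out 1.3 kcal/mol too low, which counts as a hit.

Next, the two bonds at boron. Take the one that forms: the optimised structures set B7-C1 measuring 1.58 Å at the product end of the path beside B7-C1 measuring 1.83 Å at the transition state. The forecast of 2.15 Å for B7-C1 came out 0.32 Å too long. Then the one that breaks, where the path starts from B7-C2 measuring 1.57 Å at the reactant end of the path and goes on to B7-C2 measuring 1.92 Å at the transition state. The forecast of 2.05 Å for B7-C2 came out 0.13 Å too long, which counts as a hit. Set side by side, B7-C2 at the transition state, 1.92 Å, is longer than B7-C1, 1.83 Å. The forecaster's guess that the forming B7-C1 would be the longer partial bond does not hold.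

Now the look of the transition state. By bond order is meant the Wiberg bond order in the IAO basis, by charge the IAO charge, at B3LYP-D3(BJ)/def2-SVP. At boron you find a B7-C1 bond order of 0.49 at the transition state and a B7-C2 bond order of 0.44. In the three-carbon chain you find a C2-C4 bond order of 1.33 and a C4-C1 bond order of 1.19. Put as progress, B7-C1 stands at 52% of its change in bond order, and B7-C2 stands at 55% of its change in bond order. The two forming and breaking bonds have made 54% of their change in bond order on average. Along the path the bonds change in one stage. The blind forecast that the transition state would be central holds: this is a central transition state.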